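`C[CH:8]=[O:9].C=[C:7]=[C:3]=N`

Notes to self on the four-ring closure. The bonds that change: C8-C7 forms and O9-C3 forms, and those are the two new bonds in the step. Nothing is broken outright as drawn. C8-O9 drops to a single bond and C3-C7 drops to a single bond.

The whole reaction with labels is `C[CH:8]=[O:9].C=[C:7]=[C:3]=N>>[H]/N=[C:3]1\[O:9][CH:8](C)[C:7]1=C`. The aldehyde is `C[CH:8]=[O:9]`. C8 is the carbonyl carbon, bearing a methyl group and a hydrogen, and O9 is the carbonyl oxygen. The other reactant is `C=[C:7]=[C:3]=N`, a chain of cumulated double bonds running from a terminal methylene through C7 and C3 to a terminal nitrogen with one hydrogen. The product is `[H]/N=[C:3]1\[O:9][CH:8](C)[C:7]1=C`. Its ring holds O9, C8, C7 and C3, so it is a four-membered ring with one oxygen in it. The methylene stays outside the ring as a double bond on C7, and the imine nitrogen stays outside the ring as a double bond on C3. The methyl group remains on C8.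

At the transition state the reacting atoms form a ring of four atoms.

Questions I want answered while walking along the path. Where does the transition state lie within the stretch in which the bonds change? Do the two new bonds change together, or one after the other? How high is the top?

Conventions, said once and then left alone: bond orders are Wiberg bond orders in the IAO basis. Also, the level is B3LYP-D3(BJ)/def2-SVP in the gas phase and the energies are given in electronic energy, unless something else is named; a barrier is counted from the complex of the two partners.

Start at the reactant end and look at the two gaps across which the ring has to close, carbon to carbon and oxygen to carbon. In the calculation, 1% into the stretch of the path in which the bonds change, the electronic energy at B3LYP-D3(BJ)/def2-SVP in the gas phase stands at 15.8 kcal/mol above the complex of the two partners; C8-C7 is 2.37 Å long (bond order 0.09), O9-C3 is 2.72 Å long (0.02).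

Next thing to look at is the top of the profile, with the same two contacts side by side. There, 34% into that stretch the energy stands at 30.6 kcal/mol; C8-C7 is 1.75 Å long (bond order 0.62), O9-C3 is 2.49 Å long (0.12). On the location of the saddle point, the transition state comes at 34% of the stretch of the path in which the bonds change.

That point also carries the height of the step. The path's own value is a barrier in electronic energy above the complex of the two partners at B3LYP-D3(BJ)/def2-SVP in the gas phase that comes to 30.6 kcal/mol. A single-point energy on the same geometries yields a barrier in electronic energy above the complex of the two partners at ωB97M-V/def2-TZVP//B3LYP-D3(BJ)/def2-SVP in the gas phase that comes to 30.4 kcal/mol.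

What remains is the question of the sequence of the two ring bonds, and it needs the whole stretch and not just one point. How many stages are there? Along the path the bonds change in one stage. Computed midpoints of the two changes help to place each bond: C8-C7 reaches half of its change at 28% of the stretch of the path in which the bonds change, and O9-C3 reaches half of its change at 71% of that stretch. As for the sequence, along the path C8-C7 changes before O9-C3.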